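`C[C:2]1(C)[C:7](=O)[CH:9]=[C:8]1[N+](=O)[O-]`

Bonds to make and break here: C7-C2, C7-C9, C8-C2 and C9-C8, all in the one step `C[C:2]1(C)[C:7](=O)[CH:9]=[C:8]1[N+](=O)[O-]>>C[C:2](C)=[C:8]([N+](=O)[O-])[CH:9]=[C:7]=O`. Reading the left side: the reactant has a four-membered ring. Going round it I get C2, C7, C9, C8 and back to C2. C2 carries two methyl groups, C7 carries the carbonyl oxygen, C9 carries a hydrogen, and C8 carries the nitro group. On the right side the ring is gone and the carbon chain runs C2, C8, C9, C7, with the oxygen on C7. The oxygen stays on C7, the nitro group stays on C8, and the two methyl groups stay on C2. Both sides are neutral overall, and the nitro group carries its formal plus and minus charges on both. Bond by bond: C7-C2 breaks, and that is the one connection lost. C7-C9 rises to a double bond. C8-C2 rises to a double bond. C9-C8 drops to a single bond. No new pair of atoms gets joined, so all the making is in bond order.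

The step drawn here, read from left to right, is an electrocyclic ring opening of a cyclobutenone to a vinylketene.

Conventions to keep in mind: barriers are counted from the minimum at the reactant end of the path; unless something else is named they are given in electronic energy, in the gas phase, at B3LYP-D3(BJ)/def2-SVP. Also, the bond orders are of Wiberg's kind, in the IAO basis.

Open points for me: how high is the barrier, where does the transition state lie, how does the break of C7-C2 run along the stretch, and in how many stages do the bonds change? Along the path the bonds change in one stage.

Take C7-C2, the bond that breaks: 5% into the stretch of the path in which the bonds change, the electronic energy at B3LYP-D3(BJ)/def2-SVP in the gas phase stands at 11.7 kcal/mol above the minimum at the reactant end of the path; C7-C2 is 1.68 Å long (bond order 0.82).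

Where does the transition state lie? The transition state comes at 48% of the stretch of the path in which the bonds change. And how does that place read in terms of the bond changes? Judged by how far the bond changes have come, the transition state is central. Where does C7-C2 reach the midpoint of its change? C7-C2 reaches half of its change at 44% of the stretch of the path in which the bonds change. How high is the saddle point? The path has a barrier in electronic energy above the minimum at the reactant end of the path at B3LYP-D3(BJ)/def2-SVP in the gas phase that comes to 24.6 kcal/mol. Right beside it stands a barrier in electronic energy above the minimum at the reactant end of the path at ωB97M-V/def2-TZVP//B3LYP-D3(BJ)/def2-SVP in the gas phase that comes to 28.8 kcal/mol.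

Now C7-C2 once more: 73% into the stretch of the path in which the bonds change, the electronic energy at B3LYP-D3(BJ)/def2-SVP in the gas phase stands at 19.5 kcal/mol above the minimum at the reactant end of the path; C7-C2 is 2.32 Å long (bond order 0.18).

The point at 73% of that stretch is not the path's end: its energy stands 27.2 kcal/mol above the minimum at the product end of the path. Over the whole step the calculation has a reaction energy in electronic energy between the minima at the two ends of the path at B3LYP-D3(BJ)/def2-SVP in the gas phase that comes to -7.7 kcal/mol.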